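`Cl[C:5](=[CH2:6])[CH:9]=[O:2].C1[CH:1]=[CH:8]1`

C6-C1 and O2-C8 are the two bonds to make in `Cl[C:5](=[CH2:6])[CH:9]=[O:2].C1[CH:1]=[CH:8]1>>Cl[C:5]1=[CH:9][O:2][C@H:8]2C[C@H:1]2[CH2:6]1`. As drawn, from left to right, this step is a hetero-Diels-Alder reaction of a heterodiene with an alkene. The heterodiene `[CH2:6]=[C:5](Cl)[CH:9]=[O:2]` is an unsaturated aldehyde: the methylene end C6 is double-bonded to C5, C5 carries the chlorine and is joined to the aldehyde carbon C9, and C9 is double-bonded to O2. The alkene `[CH:8]1=[CH:1]C1` is cyclopropene, a three-membered ring with the double bond between C1 and C8 and one methylene group bonded to both of them. C6-C5 drops to a single bond, C9-O2 drops to a single bond, C1-C8 drops to a single bond, and C5-C9 rises to a double bond. The product `Cl[C:5]1=[CH:9][O:2][C@H:8]2C[C@H:1]2[CH2:6]1` has a new six-membered ring holding one oxygen, which shares C1 and C8 with the three-membered ring; O2 now stands between C9 and C8. Measured from the separated molecules, the two barriers share one level, B3LYP-D3(BJ)/def2-SVP in the gas phase, which also gave geometries and harmonic frequencies; in this class two molecules meet at the saddle point. Vibrations keep half a quantum each even at absolute zero: the zero-point energy; its change on the way to the saddle point goes into the barrier. In electronic energy the barrier is 4.6 kcal/mol, with zero-point energy 6.3 kcal/mol: this step's correction comes to +1.7 kcal/mol. Counted over 153 of the class's steps, the correction has a median of +1.7 kcal/mol; the middle four fifths reach from +1.4 kcal/mol to +2.0 kcal/mol; the step told here lies inside that range. A margin of 0.3 kcal/mol around the electronic barrier plus 1.7 kcal/mol took in at least four in five of these steps: keep it for a further step. On this step the rule predicts 6.3 kcal/mol, the calculation finds 6.3 kcal/mol, 0.0 kcal/mol away, inside the margin.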